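How high is the climb for one molecule to lay a carbon and an oxygen across the two ends of a triple bond?

The step as drawn is `CCC(=O)/[C:2](C)=[S+:4]/[O-:7].c1coc([C:3]#[CH:1])n1>>CCC(=O)[C@@:2]1(C)[S:4][O:7][CH:1]=[C:3]1c1ncco1`. As drawn, from left to right, this step is a 1,3-dipolar cycloaddition of a sulfine (a thiocarbonyl oxide) to an alkyne. This sulfine has two forms, and this step starts from the one with the larger group on carbon across from the oxygen; its barrier and reaction energy count from that form alone.

Partner A is `CCC(=O)/[C:2](C)=[S+:4]/[O-:7]`, which bears C2, S4 and O7, and partner B is `[CH:1]#[C:3]c1ncco1`, which bears C1 and C3. What stands on the reacting atoms? In partner A, C2 is double-bonded to S4, which bears a formal positive charge, and O7 on S4 bears a formal negative charge. C2 also carries a methyl group and a propanoyl group. In partner B, C3 carries the ring of oxygen and nitrogen, and C1 at the end of the triple bond carries a hydrogen.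

What has to change? Two bonds form, C2-C3 and O7-C1, and they close a five-membered ring of C2, C3, C1, O7 and S4. C2-S4 drops to a single bond, and C3-C1 drops to a double bond. Every atom of both partners stays in the product. Does the path rest at an intermediate on the way to that ring, and what remains of the old bonding at the saddle point?

How long are the two new bonds at the saddle point? The optimised structure has 2.44 Å for C2-C3 and 1.91 Å for O7-C1 at the transition state. The path ends with C2-C3 measuring 1.52 Å at the product end of the path and O7-C1 measuring 1.34 Å.

The charges are IAO charges and the bond orders are of Wiberg's kind, in the IAO basis, at B3LYP-D3(BJ)/def2-SVP. How far has each new bond come? C2-C3 stands at 24% of its change in bond order at the transition state, and O7-C1 stands at 38% of its change in bond order. On average the two forming bonds stand at 31% of their change in bond order, and the saddle point is early. The bonds of the two partners stand at C2-S4 with a bond order of 1.32 at the transition state, C3-C1 with a bond order of 2.38 and S4-O7 with a bond order of 1.10.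

Is there a resting point along the way? The path has a single stage. The calculation assigns this saddle point a synchronicity of 0.77 at the transition state.

Which partner gives electrons to the other? The optimised structure carries a net charge of 0.01 e on partner A at the transition state and a net charge of -0.01 e on partner B at the transition state. Turning to the frontier orbitals, the gap from the HOMO of partner A to the LUMO of partner B at B3LYP-D3(BJ)/def2-SVP, 5.9 eV, is larger than the gap from the HOMO of partner B to the LUMO of partner A at B3LYP-D3(BJ)/def2-SVP, 3.7 eV.

Now the climb from the opening question. Unless something else is named, barriers are counted from the complex of the two partners and given in electronic energy, in the gas phase, at ωB97M-V/def2-TZVP//B3LYP-D3(BJ)/def2-SVP. For this step the calculation arrives at a barrier of 30.4 kcal/mol in electronic energy above the complex of the two partners at ωB97M-V/def2-TZVP//B3LYP-D3(BJ)/def2-SVP in the gas phase.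

What does it cost to bend each partner into shape? The electronic distortion energy of partner B at B3LYP-D3(BJ)/def2-SVP in the gas phase, 9.9 kcal/mol, is smaller than that of partner A, 15.2 kcal/mol. Once bent, the two meet with an electronic interaction energy of -14.6 kcal/mol between the two distorted partners at the transition state at B3LYP-D3(BJ)/def2-SVP in the gas phase.

Where does the step end, with the ring closed? The path finishes with a -46.8 kcal/mol reaction energy in electronic energy between the minima at the two ends of the path at ωB97M-V/def2-TZVP//B3LYP-D3(BJ)/def2-SVP in the gas phase.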